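At the transition state of the step below, how far has each bond that must change come? The step as drawn is `C[c:9]1nc[cH:6][n:3][n:1]1.Cl[C:4]#[CH:5]>>C[c:9]1nc[cH:6][c:4](Cl)[cH:5]1.[N:3]#[N:1]`. As drawn, from left to right, this step is a Diels-Alder reaction of a triazine or pyridazine with an alkyne in which dinitrogen leaves in the same kinetic step. From the saddle point the path followed at this level leads down to the aromatic ring and dinitrogen and passes the bicyclic adduct's geometry without stopping at a minimum.

In these structures, partner A is `C[c:9]1nc[cH:6][n:3][n:1]1`, which bears N1, N3, C6 and C9, and partner B is `[CH:5]#[C:4]Cl`, which bears C4 and C5. Partner A is a six-membered ring with three nitrogen atoms. The methyl group stands on C9, which is bonded to N1 and to the unlabelled ring nitrogen, and C6 carries hydrogen. In partner B, chlorine stands on C4 and hydrogen on C5. Two bonds must form, C9-C5 and C6-C4, and two must break, C9-N1 and N3-C6, and then N1 and N3 leave as dinitrogen. Each new bond joins one end of partner B to a ring carbon of partner A. Do C9-C5 and C6-C4 grow in equal measure, with methyl on one end and chlorine on the other? Do C9-N1 and N3-C6 give way at the same time as the new bonds form?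

The saddle point shows lengths of 2.19 Å for C9-C5 and 2.20 Å for C6-C4 and 1.39 Å for C9-N1 and 1.38 Å for N3-C6 at the transition state. The two breaking bonds begin with C9-N1 measuring 1.34 Å at the reactant end of the path and N3-C6 measuring 1.33 Å, and the two new bonds end with C9-C5 measuring 1.40 Å at the product end of the path and C6-C4 measuring 1.39 Å. By bond order is meant the Wiberg bond order in the IAO basis, by charge the IAO charge, at B3LYP-D3(BJ)/def2-SVP. Measured against the whole change, C9-C5 stands at 23% of its change in bond order at the transition state, and C6-C4 stands at 23% of its change in bond order. For the bonds that break, C9-N1 stands at 16% of its change in bond order, and N3-C6 stands at 15% of its change in bond order. The four forming and breaking bonds have made 19% of their change in bond order on average, and this is an early transition state. As for the sequence, along the path C6-C4 and C9-C5 change together. For the bonds that break, along the path C9-N1 lags behind C9-C5, and along the path C6-C4 changes before N3-C6. The path runs in two stages through a single transition state, with no minimum between them.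

Does either partner hand electrons to the other? The saddle point carries a net charge of 0.00 e on partner A at the transition state and a net charge of 0.00 e on partner B at the transition state. Of the two frontier pairings, the gap from the HOMO of partner B to the LUMO of partner A at B3LYP-D3(BJ)/def2-SVP, 5.4 eV, is smaller than the gap from the HOMO of partner A to the LUMO of partner B at B3LYP-D3(BJ)/def2-SVP, 7.4 eV.

How high is the climb? The level is ωB97M-V/def2-TZVP//B3LYP-D3(BJ)/def2-SVP in the gas phase, the energies are given in free energy (harmonic, 1 M) and a barrier is counted from the separated molecules, unless something else is named. The calculation gives a barrier of 35.6 kcal/mol in free energy (harmonic, 1 M) above the separated molecules at ωB97M-V/def2-TZVP//B3LYP-D3(BJ)/def2-SVP in the gas phase. What does it cost to bend each partner into its shape at the saddle point? The electronic distortion energy of partner A at B3LYP-D3(BJ)/def2-SVP in the gas phase, 20.0 kcal/mol, is larger than that of partner B, 14.4 kcal/mol. The 20.0 kcal/mol of electronic energy to distort partner A, the 14.4 kcal/mol of electronic energy to distort partner B and the electronic interaction energy of -13.2 kcal/mol between them add up to the barrier of 21.2 kcal/mol in electronic energy above the separated molecules at B3LYP-D3(BJ)/def2-SVP in the gas phase. The step ends with a -105.8 kcal/mol reaction energy in free energy (harmonic, 1 M) between the separate, relaxed molecules of the two sides at ωB97M-V/def2-TZVP//B3LYP-D3(BJ)/def2-SVP in the gas phase.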